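Read the two reactants as drawn. One is `[NH:3]=[C:7]=O`, in which C7 sits between an oxygen and the nitrogen N3, and N3 carries one hydrogen. The other is `[H]/[N:8]=[C:5](\[C:1]#C)CC`, an imine whose carbon C5 bears an ethyl group and an ethynyl group, the ethynyl group being attached through C1, and whose nitrogen N8 carries the hydrogen H8. The products are `C#[C:1][C:7]([NH2:3])=O` and `CC[C:5]#[N:8]`. Setting the two sides next to each other gives the bookkeeping. C7-C1 forms and N3-H8 forms. C5-C1 breaks and N8-H8 breaks. The ethynyl group and H8 both change partners, and what remains of the imine is a nitrile with its ethyl group untouched. The reacting atoms C1, C5, N8, H8, N3 and C7 form a ring of six atoms at the saddle point.

What would one expect from the drawings alone? The forecaster reasoned that C7 would welcome a carbon nucleophile and that N3 would accept a proton readily. It reasoned that the ethynyl carbon could carry some negative charge, so that its bond to the imine carbon could loosen at bearable cost. The forecaster thought that breaking a carbon-carbon single bond while a hydrogen shifts between two nitrogens would be demanding, and it expected a high barrier on those grounds. The hydrogen, being light and sitting between two nitrogens that the forecaster mistakenly judged alike in basicity (in the reactants, the imine nitrogen N8 is far more basic than N3), was expected to lie roughly in the middle between them. The new carbon-carbon bond was expected to be still long at the saddle point, so the forecaster concluded that the new bond from N3 to H8 would be the more advanced of the two forming bonds.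

The RGD1 data set gives the saddle point and the energies: electronic energies at B3LYP-D3/TZVP in the gas phase, each side as the set optimised it, each molecule on its own. Ours, on the set's geometries, are the bond orders (Wiberg, IAO basis) and the IAO charges, at B3LYP-D3(BJ)/def2-SVP. The set assigned the saddle point to this reaction with a trained classifier, and it reports no path followed from it at a DFT level.

The optimised saddle point has C7-C1 at 1.74 Å and N3-H8 at 1.36 Å and C5-C1 at 1.70 Å and N8-H8 at 1.20 Å at the transition state. For the carbon-carbon contact, the forecast of 2.20 Å for C7-C1 is 0.46 Å longer than the calculated value. The forecast of 1.30 Å for N3-H8 is 0.06 Å shorter than the calculated value and counts as a hit. How far has each bond come in terms of bond order? On the forming pair: C7-C1 has made 60% of its change in bond order, and N3-H8 has made 41% of its change in bond order. The breaking pair comes next: C5-C1 has made 36% of its change in bond order, and N8-H8 has made 42% of its change in bond order. Comparing the two new bonds, the blind forecast that N3-H8 would be further along than C7-C1 at the transition state does not hold: C7-C1 is further along than N3-H8 at the transition state. The carbon-carbon exchange can be read in the same way: at the transition state, C7-C1 is further along than C5-C1. Over the whole ring, on average the four forming and breaking bonds stand at 45% of their change in bond order at the transition state, and the transition state is central.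

Now the height of the step. The calculation finds a barrier above the separate reactants that comes to 48.0 kcal/mol. On that number, the blind forecast of 38.0 kcal/mol for the barrier lies 10.0 kcal/mol under the calculated value. The two sides compare with a reaction energy of -7.3 kcal/mol. The way back from amide and nitrile has a reverse barrier of 55.3 kcal/mol above the separate products. A second calculation, at the more reliable ωB97M-V/def2-TZVP//B3LYP-D3(BJ)/def2-SVP and with each molecule at its lowest located minimum, gives this step a forward barrier of 55.5 kcal/mol.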